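The reaction as drawn is `c1(ccc(cc1)O)NC(c1c[n:5]cc2nnc(-c3ccc(cc3)O)n21)=O.C=C[CH2:6][Br:8]>>[CH2:6]([n+:5]1cc(C(Nc2ccc(O)cc2)=O)n2c(nnc2c1)-c1ccc(cc1)O)C=C.[Br-:8]`. In the substrate, N5 belongs to the six-membered ring, and both of its ring neighbours are carbons bearing hydrogen. One of these neighbours is joined to the ring carbon that carries the amide group, and the other to a fusion carbon shared with the five-membered ring of three nitrogens and two carbons. In the allyl bromide, C6 is a methylene carbon bonded to Br8 on one side and to the vinyl group on the other. In the products N5-C6 is a new bond, N5 bears a formal positive charge, and C6-Br8 is lost, leaving bromide as a separate anion. The drawing shows a halide displacement at carbon by the ring nitrogen of a pyridine-type ring. How high is the saddle point between these two sides? Is that height one number when the kind of energy changes, or when the zero of the count moves? To put a figure on it, the measure is gas-phase electronic energy, from the isolated molecules, unless noted. Both geometries and energies were taken from OrbMol v2, which is a neural network potential. The calculation finds a 29.6 kcal/mol barrier, in electronic energy, above the separated molecules for this step. The next kind of energy on offer is free energy, with a particular handling of soft vibrations. In the treatment of low modes after Grimme, each vibration's entropy lies between that of a harmonic oscillator and that of a free rotor, closer to the rotor the softer the vibration, while zero-point energy and enthalpy stay harmonic. On that footing the same saddle point carries a 43.4 kcal/mol barrier, in free energy (low modes after Grimme, 298 K, 1 atm), above the isolated molecules. Between the two kinds, on the scale of free energy, the barrier counted from the separated molecules is 13.8 kcal/mol above its value in electronic energy. The zero can move as well: the two partners can be taken as separate molecules or as the pair lying together at the reactant side. Set side by side, the electronic barrier is 6.2 kcal/mol higher from the partners' complex than from the isolated molecules. In electronic energy the saddle point then carries a 35.8 kcal/mol barrier, in electronic energy, above the complex of both partners. In free energy, the matching figure is a 37.2 kcal/mol barrier, in free energy, above the two partners' complex. The barrier is that of a single starting conformer. The potential aims to copy ωB97M-V in def2-TZVPD.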